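Reading `[CH2:7]=[CH:2][CH:5]=[CH2:4].O=C1OCC[C:9]1=[CH2:1]>>O=C1OCC[C@@:9]12[CH2:4][CH:5]=[CH:2][CH2:7][CH2:1]2`, I have two new bonds to make, C7-C1 and C4-C9. As drawn, from left to right, this step is a Diels-Alder reaction.

C7 and C4 are the two end carbons of the four-carbon chain in `[CH2:7]=[CH:2][CH:5]=[CH2:4]`. C1 is the methylene carbon hanging off the ring of `[CH2:1]=[C:9]1CCOC1=O`, and C9 is the ring carbon it is double-bonded to, right next to the carbonyl carbon. Nothing gets cut outright in the drawing; the rest of the work is a reshuffling of double bonds. C7-C2 drops to a single bond, C5-C4 drops to a single bond, C1-C9 drops to a single bond, and C2-C5 rises to a double bond. C7 is joined to C1 and C4 to C9, so a six-membered ring closes. C9 also stays in its five-membered ring, so it ends up as the carbon shared by both rings, with four carbon neighbours. The transition state located by the calculation is endo, and its reacting atoms form a ring of six atoms.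

Anyone planning around this step has three things to ask. How high is the barrier to that saddle point? How far does that figure move when the same structures go to other methods? And where does the step end up in energy?

The same saddle point can be quoted as several different numbers, all correct, so the terms come before the figure. The setting, unless another is named: electronic energy, ωB97M-V/def2-TZVP//B3LYP-D3(BJ)/def2-SVP, the gas phase, with a barrier measured from the separated molecules. On those terms, this step faces an 18.2 kcal/mol barrier at ωB97M-V/def2-TZVP//B3LYP-D3(BJ)/def2-SVP in the gas phase, in electronic energy, above the separated molecules.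

Now keep the structures and change the method. With the saddle point and the minima on both sides kept as optimised at B3LYP-D3(BJ)/def2-SVP, the barrier in electronic energy above the separated molecules in the gas phase comes to 11.4 kcal/mol at B3LYP-D3(BJ)/def2-SVP, 21.2 kcal/mol at B3LYP/6-31G(d), 15.2 kcal/mol at B3LYP-D3(BJ)/def2-TZVP, 12.4 kcal/mol at PBE0-D3(BJ)/def2-TZVP and 18.2 kcal/mol at ωB97M-V/def2-TZVP. The yardstick for each comparison is the method that produced the geometries, and the three shifts are best taken one at a time. From B3LYP-D3(BJ)/def2-SVP to B3LYP/6-31G(d)//B3LYP-D3(BJ)/def2-SVP the barrier, counted from the separated molecules, rises by 9.8 kcal/mol; both barriers are in electronic energy in the gas phase. Next, from B3LYP-D3(BJ)/def2-SVP to B3LYP-D3(BJ)/def2-TZVP//B3LYP-D3(BJ)/def2-SVP the barrier, counted from the separated molecules, rises by 3.8 kcal/mol; both barriers are in electronic energy in the gas phase. For the third, from B3LYP-D3(BJ)/def2-SVP to PBE0-D3(BJ)/def2-TZVP//B3LYP-D3(BJ)/def2-SVP the barrier, counted from the separated molecules, moves by 1.0 kcal/mol: the two values count as about the same; both barriers are in electronic energy in the gas phase.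

That leaves the question of where the step leads. The step shows a reaction energy of -37.1 kcal/mol at B3LYP-D3(BJ)/def2-SVP in the gas phase, in electronic energy, between the minima at the two ends of the path. The step has a reaction energy of -40.1 kcal/mol at ωB97M-V/def2-TZVP//B3LYP-D3(BJ)/def2-SVP in the gas phase, in electronic energy, between the minima at the two ends of the path.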